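The bonds that form and break come first, and the whole step is drawn here: `[Pd:2]([CH2:4][CH2:3]c1c(-c2nc3n(ncc3Br)c(c2)NC2CC2)cccc1)([Br:5])<-[P:6](C1CCCCC1)(C1CCCCC1)c1c(-c2c(cccc2OC)OC)cccc1>>[PdH:2]<-1(<-[P:6](C2CCCCC2)(C2CCCCC2)c2c(cccc2)-c2c(cccc2OC)OC)(<-[CH2:4]=[CH:3]1c1ccccc1-c1cc(NC2CC2)n2c(n1)c(Br)cn2)[Br:5]`. By the drawing, Pd2-H3 forms, and C3-H3 breaks; C3 joins Pd2 as part of the bound alkene. What happens here is the loss of a beta hydrogen from a palladium alkyl to the metal. The drawing gives a chain of two carbons, with C4 bonded to the metal and C3 one atom further out, carrying H3, a second hydrogen and a benzene ring. Both geometries and energies were computed with a neural network potential named OrbMol v2. In the starting complex Pd2 bears a dimethoxybiphenylyl dicyclohexylphosphine and bromide. The benzene ring on C3 bears, on the neighbouring ring carbon, a fused bicyclic heteroaromatic group: a six-membered ring with two nitrogens shares a carbon-nitrogen edge with a five-membered ring that holds two nitrogens as well. The five-membered ring carries a second bromine, which stays on its carbon and takes no part in the step, and the six-membered ring carries a cyclopropylamino group. At the start the drawing puts three atoms on the metal, C4, Br5 and P6; at the end it puts H3 there too, with the alkene in the place of the alkyl.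

Two matters stay open in the drawing. Does H3 touch the metal before the step begins? At the start H3 and C3 are held by Pd2 in an agostic contact, which the drawing omits. And which groups face each other across the metal? At the start C4 stands across Pd2 from P6, at the end the former H3 from Br5, and no rearranged form was computed.

How far has the hydrogen gone by the saddle point? C3-H3 is 1.22 Å at the start and 1.62 Å at the saddle point. Pd2-H3 goes from 1.55 Å at the saddle point to 1.53 Å at the end. Does the metal keep hold of the two carbons on the way? Pd2-C3 is 2.30 Å at the start and 2.26 Å at the saddle point, and Pd2-C4 is 2.01 Å at the start, 2.14 Å in the transition state and 2.35 Å at the end. Does the chain already look like an alkene at the saddle point? C4-C3 is 1.40 Å at the saddle, against 1.48 Å at the start and 1.36 Å at the end. What do the two ligands do meanwhile? At the start Pd2-P6 is 2.40 Å, at the saddle point 2.33 Å, at the end 2.25 Å, and Pd2-Br5 is 2.47 Å at the start, 2.52 Å at the transition state and 2.56 Å at the end.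

Then comes the cost of the passage. OrbMol v2 aims to copy ωB97M-V/def2-TZVPD, and a small network taught at this level on similar steps corrected the electronic energies. These corrected values are the ones quoted here. Numbers mean gas-phase electronic energy, counted from the first minimum, save where noted. From the start the step needs a climb of 1.9 kcal/mol in electronic energy to the saddle point and a barrier that comes to 1.3 kcal/mol in free energy (298 K, one atmosphere, low modes treated after Grimme). The path was traced from a single initial conformer. Counted from the start, the final form is 3.2 kcal/mol lower in electronic energy, and the free energy of the step at 298 K comes to -2.8 kcal/mol. Thermal terms stem from the uncorrected potential. How firmly can these figures be read? One barrier of the step, forward or back, lies near the method's error, and zero-point energy is left out of the electronic energies, and a hydrogen moves in this step.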